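The forecaster's first thought on seeing the structures: one would ask how high the barrier should be and how long the changing bonds should be at the transition state. I write the step down as drawn, `C[N-:3][N+:4]#[C:7]C(F)(F)F.CCC/[CH:6]=[CH:2]\C>>CCC[C@@H:6]1[C:7](C(F)(F)F)=[N:4][N:3](C)[C@@H:2]1C`. As drawn, from left to right, this step is a 1,3-dipolar cycloaddition of a nitrile imine to an alkene. Partner A is `C[N-:3][N+:4]#[C:7]C(F)(F)F`, which bears N3, N4 and C7, and partner B is `C/[CH:2]=[CH:6]\CCC`, which bears C2 and C6.

I read the drawing before anything else. N3 carries a methyl group and a formal negative charge. N4 carries a formal positive charge and sits between N3 and C7. C7 carries the trifluoromethyl group. C6 carries a propyl group and C2 a methyl group, and the two are drawn cis across the double bond. Two bonds form, C7-C6 and N3-C2. C6-C2 drops to a single bond, and C7-N4 drops from a triple to a double bond. The ring of the product holds five atoms, namely C2, N3, N4, C7 and C6. That much I can settle from the drawing, and I move on.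

Now I follow the forecaster, step by step. It reasoned that the trifluoromethyl group would pull electron density from partner A and lower its empty orbital. The forecaster expected the filled pi orbital of partner B to donate into that empty orbital. It assumed that the largest coefficient of that orbital would lie at C7. It judged that N3 should hold back under its electron-releasing methyl group. It concluded that C7-C6 should be noticeably shorter than N3-C2 at the transition state. The forecaster assumed that the alkene carbons would carry no strong bias between C6 and C2. It reasoned that the forming bonds should still be long at that point. It expected the pi bond of partner B to be only partly disrupted and little charge transfer to be needed. It concluded that the transition state should lie early on the path. The forecaster judged that partner A should be a reactive molecule. Then it guessed a figure for the climb from the complex of the two partners.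

I leave the forecast there and turn to the calculation, one thing at a time. I start with the frontier orbitals. Partner A has the HOMO of partner A at -7.0 eV at B3LYP-D3(BJ)/def2-SVP and the LUMO of partner A at -1.4 eV at B3LYP-D3(BJ)/def2-SVP. Partner B has the HOMO of partner B at -6.6 eV at B3LYP-D3(BJ)/def2-SVP and the LUMO of partner B at 0.6 eV at B3LYP-D3(BJ)/def2-SVP. The gap from the HOMO of partner B to the LUMO of partner A at B3LYP-D3(BJ)/def2-SVP, 5.2 eV, is smaller than the gap from the HOMO of partner A to the LUMO of partner B at B3LYP-D3(BJ)/def2-SVP, 7.6 eV.

The shape of the path comes next. The path has a single stage. I go to the saddle point and take one forming bond. The optimised structure has C7-C6 measuring 2.36 Å at the transition state. The forecast of 2.20 Å for C7-C6 came out 0.16 Å too short. I take the second forming bond now. In the same structure I see N3-C2 measuring 2.46 Å. The forecast of 2.50 Å for N3-C2 came out 0.04 Å too long, which counts as a hit. The closed ring carries C7-C6 measuring 1.52 Å at the product end of the path, with N3-C2 measuring 1.48 Å.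

How far have the bonds come at the saddle point? Bond orders are Wiberg bond orders in the IAO basis, at B3LYP-D3(BJ)/def2-SVP. The bond order of C7-C6 at the transition state, 0.23, and that of N3-C2, 0.19, are about the same. Inside the partners I find a bond order of 1.99 for C7-N4 at the transition state, a bond order of 1.67 for C6-C2 and a bond order of 1.53 for N3-N4. I put the progress beside that. C7-C6 stands at 24% of its change in bond order, and N3-C2 stands at 19% of its change in bond order. The two forming bonds have made 21% of their change in bond order on average. On the position of the saddle point along the path, the blind forecast that the transition state would be early holds: this is an early transition state.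

Energy comes last, and I need a convention before any figure. Unless something else is named, barriers are counted from the complex of the two partners and given in electronic energy, in the gas phase, at ωB97M-V/def2-TZVP//B3LYP-D3(BJ)/def2-SVP. I ask what the change of shape costs. The electronic distortion energy of partner A at B3LYP-D3(BJ)/def2-SVP in the gas phase, 11.0 kcal/mol, is larger than that of partner B, 4.3 kcal/mol. The contact of the partners at the saddle point brings an electronic interaction energy of -13.2 kcal/mol between the two distorted partners at the transition state at B3LYP-D3(BJ)/def2-SVP in the gas phase. The whole step ends with a reaction energy of -70.3 kcal/mol in electronic energy between the minima at the two ends of the path at ωB97M-V/def2-TZVP//B3LYP-D3(BJ)/def2-SVP in the gas phase. Now the height of the saddle point. A first figure for the climb is a barrier of 2.2 kcal/mol in electronic energy above the separated molecules at B3LYP-D3(BJ)/def2-SVP in the gas phase. The figure I commit to for the climb is a barrier of 11.3 kcal/mol in electronic energy above the complex of the two partners at ωB97M-V/def2-TZVP//B3LYP-D3(BJ)/def2-SVP in the gas phase. The blind forecast of 15.0 kcal/mol for the barrier in electronic energy above the complex of the two partners at ωB97M-V/def2-TZVP//B3LYP-D3(BJ)/def2-SVP in the gas phase came out 3.7 kcal/mol too high.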